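A ring that opens and gives nothing back: I start where the forecaster started. The forecaster thought of the step as a ring opening in which one bond is cleaved and no new bond pays for it. The reactant is `C[c:8]1[n:2][c:1](N)[c:5](O)[o:3]1`, a five-membered ring with a methyl group on C8, an amino group on C1 and a hydroxyl group on C5. The product is `C[C-]=[N+]=C(N)C(=O)O`, an open chain. I write it out with labels to keep the atoms apart: `C[c:8]1[n:2][c:1](N)[c:5](O)[o:3]1>>C[C-:8]=[N+:2]=[C:1](N)[C:5](O)=[O:3]`.

I read the drawing. C8-O3 breaks. That is the only bond that is cut. O3 stays on C5 and is drawn there as a carbonyl oxygen. C8 is drawn with a negative formal charge, N2 with a positive one.

Now the forecaster's reasoning on the cost. The forecaster reasoned that the delocalization of the ring would be given up entirely. It reasoned that the product would be a dipole with separated charge and nothing around it to steady that charge. The methyl group on the negative end was expected to be of no help. The forecaster argued that the amino group should steady the positive nitrogen, and that the acid group should take up electrons as the carbonyl develops. These offsets were expected to temper the cost but leave a costly step. The forecaster concluded that the transition state should look like the product, since it judged the step strongly endothermic and the rearrangement large. The breaking bond was expected to be largely gone there.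

I go to the geometry. The optimised ring has C8-O3 at 1.35 Å at the reactant end of the path. At the saddle point I find C8-O3 at 2.21 Å at the transition state. On that distance: the forecast of 2.15 Å for C8-O3 was 0.06 Å too short, which counts as a hit.

How far has the bond come electronically? A convention is needed here: the charges are IAO charges and the bond orders are of Wiberg's kind, in the IAO basis, at B3LYP-D3(BJ)/def2-SVP. What remains between the two atoms is a C8-O3 bond order of 0.25 at the transition state. In terms of progress, C8-O3 has made 81% of its change in bond order. The neighbours show a C8-N2 bond order of 2.07 and a C5-O3 bond order of 1.53. I check the oxygen too: the analysis assigns a charge of -0.28 e on O3 at the reactant end of the path and a charge of -0.49 e on O3 at the transition state. The blind forecast that the transition state would be late holds: this is a late transition state.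

The energy is what remains. For the bookkeeping, the level is ωB97M-V/def2-TZVP//B3LYP-D3(BJ)/def2-SVP in the gas phase and the energies are given in electronic energy, unless something else is named; a barrier is counted from the minimum at the reactant end of the path. The end point of the path lies at a reaction energy in electronic energy between the minima at the two ends of the path at ωB97M-V/def2-TZVP//B3LYP-D3(BJ)/def2-SVP in the gas phase that comes to 32.1 kcal/mol. The calculation finds a barrier in electronic energy above the minimum at the reactant end of the path at ωB97M-V/def2-TZVP//B3LYP-D3(BJ)/def2-SVP in the gas phase that comes to 37.7 kcal/mol. As for the height, the blind forecast of 48.0 kcal/mol for the barrier in electronic energy above the minimum at the reactant end of the path at ωB97M-V/def2-TZVP//B3LYP-D3(BJ)/def2-SVP in the gas phase was 10.3 kcal/mol too high.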